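`O=[c:1]1[o:2][c:8](-c2ccc(-c3ccc(Cl)cc3)s2)[n:7][s:4]1`

The bonds that have to break are C8-O2 and S4-C1, both in the ring of the reactant, and the whole change stands in the labelled reaction `O=[c:1]1[o:2][c:8](-c2ccc(-c3ccc(Cl)cc3)s2)[n:7][s:4]1>>O=[C:1]=[O:2].Clc1ccc(-c2ccc([C:8]#[N+:7][S-:4])s2)cc1`.

As drawn, from left to right, this step is a loss of carbon dioxide from a 1,3,4-oxathiazol-2-one to a nitrile sulfide.

What is the starting molecule? It is a neutral compound built around one ring of five members. Going round that ring one meets C1, O2, C8, N7 and S4, and then C1 again. C1 is a carbonyl carbon: it holds an oxygen outside the ring by a double bond, and it is joined to O2 on one side and to S4 on the other. C8 stands between O2 and N7, and N7 is joined to S4, so the nitrogen and the sulfur are neighbours in the ring.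

Which groups sit on these atoms? C8 carries a thiophene ring, attached through the thiophene carbon next to the thiophene sulfur. The carbon on the other side of that sulfur carries a phenyl ring, and this phenyl ring has a chlorine para to its link with the thiophene. O2, N7 and S4 carry no substituent at all, and C1 carries the carbonyl oxygen and nothing else.

What leaves the ring? Carbon dioxide, made up of C1, O2 and the carbonyl oxygen. The break of C8-O2 parts this unit from C8, and the break of S4-C1 parts it from S4. C1-O2 rises to a double bond, so C1 ends with a double bond to each of its two oxygens.

What stays behind? The chain of C8, N7 and S4, which is the nitrile sulfide. C8-N7 stands there as a triple bond, N7 has a formal positive charge and S4 a formal negative one, and S4 is a terminal atom joined to N7 alone. C8 keeps its thiophene, and the thiophene keeps its chlorophenyl group, both as drawn in the reactant.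

Does any new connection appear? No: two bonds break, and no pair of atoms that stood apart in the reactant is bonded in either product.

At B3LYP-D3(BJ)/def2-SVP in the gas phase: electronic energies, counted from the minimum at the reactant end of the path; a bond's progress is the share made of its change in Wiberg bond order between the path's two ends. 33.9 kcal/mol up to the saddle point, +7.7 kcal/mol from end to end of the path. The saddle point has C8-O2 at 2.04 Å (bond order 0.27) and S4-C1 at 2.20 Å (bond order 0.52).

At the saddle point the two breaking bonds have come 62% of their way on the mean; its class, 44 steps computed alike, has a median of 62%, with eight of ten from 61% to 63%: this step lies at that median. These steps split at their median reaction energy, +8.6 kcal/mol: the less uphill half has its saddle points at a median of 62%, the other half at 62%: within a point of each other: in this class the two halves do not part; this step is of the less uphill half. Three classes, computed alike and ordered by their median reaction energies, each with that median and, behind it, the median of how far the bonds have come at its saddle points: 258 steps of the kind a 1,3-dipolar cycloaddition of an azomethine ylide to an alkene: -43.0 kcal/mol, 27%; 165 steps of the kind a hetero-Diels-Alder reaction of a heterodiene with an alkene: -29.0 kcal/mol, 35%; this step's own class, 44 steps: +8.6 kcal/mol, 62%.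

In 100 of every 100 steps of this step's class the bond that stands in C8-O2's place is further along at the saddle point than the one in S4-C1's, in 0 the other way round; in 0 the two are level or no call can be made; in this step C8-O2 is the further along. On a next step of this step's class allow for one point to either side of the class's median: eight of ten or more of its steps lie within that. With the geometries unchanged, a better level, ωB97M-V/def2-TZVP, gives this step a barrier of 42.2 kcal/mol and a reaction energy of +17.9 kcal/mol. At ωB97M-V/def2-TZVP the median reaction energy for this step's class would be about +18 kcal/mol in place of +8.6 kcal/mol. At ωB97M-V/def2-TZVP the median reaction energy for the 1,3-dipolar cycloaddition of an azomethine ylide to an alkene would be about -52 kcal/mol in place of -43.0 kcal/mol.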